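As a bench chemist I start with the drawing and where each group sits: `C=C[N:4]=[N+:5]=[N-:1].C[C:8]#[C:6]C(F)F>>C=C[n:4]1[n:5][n:1][c:8](C)[c:6]1C(F)F`. The azide `C=C[N:4]=[N+:5]=[N-:1]` carries a vinyl group on N4. The other member swaps that group for a 3-fluorophenyl ring, giving `[N-:1]=[N+:5]=[N:4]c1cccc(F)c1`. The alkyne `C[C:8]#[C:6]C(F)F` is the same in both reactions, with the difluoromethyl group on C6 and the methyl group on C8. Two bonds form, N4-C6 and N1-C8. The product `C=C[n:4]1[n:5][n:1][c:8](C)[c:6]1C(F)F` is a five-membered ring with three nitrogens in a row. The changed group sits directly on N4, an atom that takes on a new bond, and it ends up next to the carbon holding the difluoromethyl group.

The forecaster judged that the difluoromethyl group would make the alkyne the acceptor and the azide the donor. The forecaster reasoned that the barrier would depend on how well the azide donates and on what it must pay to bend. The forecaster thought that the 3-fluorophenyl ring would pull electron density away through its fluorine and leave a slightly poorer donor. The forecaster argued that the ring would also have to twist to avoid the difluoromethyl group, at some cost in distortion. The vinyl group should leave the azide a somewhat better donor and meet the difluoromethyl group less closely. The forecaster expected the vinyl member to have the lower barrier by a small margin.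

Unless the sentence names something else, read every energy as electronic energy at ωB97M-V/def2-TZVP on geometries from B3LYP-D3(BJ)/def2-SVP in the gas phase and every barrier as measured from the complex of the two partners. Concerning the order of the two members, the blind forecast that the vinyl member would have the lower barrier holds: the barrier in electronic energy above the complex of the two partners at ωB97M-V/def2-TZVP//B3LYP-D3(BJ)/def2-SVP in the gas phase for the vinyl member, 23.6 kcal/mol, is lower than that for the 3-fluorophenyl member, 24.7 kcal/mol. The blind forecast of 1.5 kcal/mol for the gap by which the vinyl member would lie below the other, both barriers taken in electronic energy above the complex of the two partners at ωB97M-V/def2-TZVP//B3LYP-D3(BJ)/def2-SVP in the gas phase, came out 0.4 kcal/mol too large, which counts as a hit. In the calculation, with the 3-fluorophenyl ring on N4 in place of the vinyl group, the barrier in electronic energy above the complex of the two partners at ωB97M-V/def2-TZVP//B3LYP-D3(BJ)/def2-SVP in the gas phase of the 3-fluorophenyl member lies 1.1 kcal/mol above that of the vinyl member.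

Now for the two transition states. By bond order is meant the Wiberg bond order in the IAO basis, by charge the IAO charge, at B3LYP-D3(BJ)/def2-SVP. Start with the new bond on the changed atom, N4-C6, and set it beside the other new bond, N1-C8. N1-C8 and N4-C6 are about equally far along at the transition state of the vinyl member, and N1-C8 and N4-C6 are about equally far along at the transition state of the 3-fluorophenyl member. Across the pair, the two members are about the same in the share of its change in bond order that N4-C6 has made, the share of its change in bond order that N1-C8 has made, the charge on N4, the charge on N1, the charge on C6 and the charge on C8, all at the transition state. As for the place on the path, the transition state is early in both members.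

At the end of the path, with the ring closed, the reaction energy in electronic energy between the minima at the two ends of the path at ωB97M-V/def2-TZVP//B3LYP-D3(BJ)/def2-SVP in the gas phase for the vinyl member, -66.3 kcal/mol, is lower than that for the 3-fluorophenyl member, -63.9 kcal/mol. For a second look at the barriers, the calculation also gives a barrier for the vinyl member of 19.0 kcal/mol in electronic energy above the complex of the two partners at B3LYP-D3(BJ)/def2-SVP in the gas phase. Beside it stands a barrier for the 3-fluorophenyl member of 20.8 kcal/mol in electronic energy above the complex of the two partners at B3LYP-D3(BJ)/def2-SVP in the gas phase.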